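In `C/[N:1]=[C:4](\C)[O:3][c:2]1cccc(-c2ccco2)c1>>C[N:1]([C:4](C)=[O:3])[c:2]1cccc(-c2ccco2)c1`, the bond to be made is C2-N1 and the bond to be broken is C2-O3. The step drawn here, read from left to right, is a Chapman rearrangement.

The reactant is an aryl imidate. The imidate carbon, C4, carries a methyl group, a single bond to O3 and a double bond to N1. N1 carries a methyl group of its own. O3 links C4 to C2, a carbon of a six-membered benzene ring. The reacting atoms thus form an open chain, N1, C4, O3, C2, with N1 and C2 at its two ends. C2 bears no hydrogen, and each of its two neighbours in the benzene ring bears one. The benzene ring has a second substituent, a furan ring, in the meta relationship to C2: a single ring carbon bearing hydrogen separates C2 from the carbon that bears the furan. The furan is a five-membered ring with one oxygen, joined to the benzene ring through the carbon next to that oxygen.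

C2-N1 forms between the two ends of the chain. C2-O3 breaks, which detaches O3 from the benzene ring. O3-C4 rises to a double bond. C4-N1 drops to a single bond. No bond to hydrogen changes, the furan ring and both methyl groups stay as drawn, and no atom is gained or lost: reactant and product are isomers.

The product is a tertiary amide: N1 now bears the aryl ring, its methyl group and C4, and C4 bears O3 as a carbonyl oxygen.

B3LYP-D3(BJ)/def2-SVP for energies, geometries and harmonic frequencies alike, an ideal gas at 298.15 K and 1 atm; in this class one molecule passes through the saddle point, and barriers count from the reactant at its lowest located minimum. A Gibbs free energy of activation adds to the electronic barrier the changes in zero-point energy, thermal enthalpy and, times minus the temperature, entropy. This reaction's barrier: 40.5 kcal/mol in electronic energy, 39.3 kcal/mol in free energy; the correction is -1.2 kcal/mol. Four in five of 127 counted reactions of the class show a correction from -1.7 kcal/mol to -0.5 kcal/mol, median -1.0 kcal/mol; here it lies inside that range. A margin of 0.7 kcal/mol around the electronic barrier less 1.0 kcal/mol took in at least four in five of these reactions: keep it for a further reaction. Here: 39.5 kcal/mol with the median correction, 39.3 kcal/mol by the calculation: 0.2 kcal/mol apart, inside the margin.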